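`C[C:8]1(C)[C:7](=O)[O:1][C@@H:2]1c1ccncc1>>C[C:8](C)=[CH:2]c1ccncc1.O=[C:7]=[O:1]`

`C[C:8]1(C)[C:7](=O)[O:1][C@H:2]1C1CCC1>>C[C:8](C)=[CH:2]C1CCC1.O=[C:7]=[O:1]`

One class holds both reactions shown: taken from left to right as drawn, either one is a loss of carbon dioxide from a beta-lactone ([2+2] cycloreversion to an alkene).

Both reactions have the same core: each left-hand side is a single molecule built on a four-membered ring of O1, C7, C8 and C2. C7 is the carbonyl carbon, bonded to O1 and to an oxygen outside the ring; C8 carries two methyl groups; C2 carries one hydrogen and the group that varies. Each right-hand side holds two separate molecules, an alkene and carbon dioxide. The bonds C8-C7 and C2-O1 break, and the ring is gone. C8-C2 rises to a double bond, the alkene bond, and O1-C7 rises to a double bond, one of the two in carbon dioxide. The changed group is the substituent on C2. In the 4-pyridyl member it is a six-membered ring with one nitrogen, joined through the ring carbon opposite that nitrogen; in the cyclobutyl member it is a four-membered ring of carbons, joined through one of them. On the left-hand side this group is bonded directly to C2, the ring atom whose bond to O1 breaks; on the right-hand side it is bonded to that same C2, now one end of the alkene double bond.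

Lower means more negative or less positive, and a lower member is named only where the two differ by more than 1.0 kcal/mol; the same structures, optimised at B3LYP-D3(BJ)/def2-SVP, are used for both kinds of energy, and the harmonic frequencies come from that level; neither the level nor the medium changes: each number is a reaction energy at B3LYP-D3(BJ)/def2-SVP in the gas phase; both reaction energies are defined alike: the difference between the separate, relaxed molecules of the two sides, with the left-hand side subtracted; each free energy is that of ideal gases at 1 atm and 298.15 K; where one molecule becomes two, vibration is traded for the free motion of a further molecule, and the entropy so gained puts the reaction energy in free energy below the electronic one.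

Taken in electronic energy, the reaction energy is -10.9 kcal/mol in the 4-pyridyl member's case and -8.3 kcal/mol in the cyclobutyl member's, so that the 4-pyridyl member lies 2.6 kcal/mol lower.

The 4-pyridyl member's reaction energy in free energy amounts to -24.7 kcal/mol, the cyclobutyl member's to -22.8 kcal/mol: a difference of 1.9 kcal/mol, and the 4-pyridyl member lies lower.

Subtracting the 4-pyridyl member's reaction energy from the cyclobutyl member's gives the energy of a formal exchange: the cyclobutyl member's reaction forwards, the 4-pyridyl member's backwards.

The shifts from electronic energy to free energy are -13.8 kcal/mol (the 4-pyridyl member) and -14.5 kcal/mol (the cyclobutyl member); the difference reads +2.6 kcal/mol in electronic energy and +1.9 kcal/mol in free energy and so changes by 0.7 kcal/mol.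

For 196 pairs from 106 reactions of the class, signs aside, the median is 13.7 kcal/mol for a reaction energy's shift and 0.4 kcal/mol for a difference's change, and 0.7 kcal/mol bounds the change in eight pairs out of ten; for the 140 pairs that can be ranked in electronic energy, the ranking in free energy is the same in 133, reversed in none and too close to call in 7; this pair is part of that count.

Given a further pair from this class, the difference in free energy can be put equal to the one in electronic energy, a rule that is off by 0.7 kcal/mol or less eight times out of ten; the lower member stays the lower in 133 of 140 pairs that can be ranked; single reaction energies are shifted at least twice as much, 13.7 kcal/mol against 0.4 kcal/mol in the median; whether the harmonic treatment is right in itself, these counts do not say.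

Carried over unchanged, this pair's difference would be off by 0.7 kcal/mol, within the 0.7 kcal/mol allowed; and the 4-pyridyl member keeps the lower reaction energy from electronic energy to free energy.

How often such an estimate holds was counted on some computed cases of the class; for further cases it may hold less often.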